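`CC(=O)[C:2]#[N+:8][O-:6].c1cncc([C:7]#[CH:1])c1`

An acetyl group sits directly on C2 of the nitrile oxide `CC(=O)[C:2]#[N+:8][O-:6]`, the carbon end of the three-atom unit C2, N8, O6, in which N8 carries the positive formal charge and O6 the negative one. The alkyne `[CH:1]#[C:7]c1cccnc1` has a terminal carbon, C1, with one hydrogen, and its inner carbon, C7, carries a pyridine ring, attached meta to the ring nitrogen. With labels, the step is `CC(=O)[C:2]#[N+:8][O-:6].c1cncc([C:7]#[CH:1])c1>>CC(=O)[c:2]1[n:8][o:6][c:7](-c2cccnc2)[cH:1]1`. The step drawn here, read from left to right, is a 1,3-dipolar cycloaddition of a nitrile oxide to an alkyne. C2-C1 forms, joining the carbon that bears the acetyl group to the terminal alkyne carbon. O6-C7 forms, joining the oxygen to the carbon that bears the pyridine ring. These two new bonds close the five-membered ring of `CC(=O)[c:2]1[cH:1][c:7](-c2cccnc2)[o:6][n:8]1`, whose atoms run C2, N8, O6, C7, C1. Neither C2-N8 nor C1-C7 is a triple bond in the product, and the formal charges on N8 and O6 are gone. C1, with its hydrogen, lies between the two ring carbons that bear the substituents. Nothing was optimised in a solvent model: the gas-phase geometries are kept, and the energy in such a model is computed on them as they are; every barrier here is an electronic energy at B3LYP-D3(BJ)/def2-SVP; a barrier is counted from the separated molecules. For this step a barrier of 4.4 kcal/mol in the gas phase stands beside one of 6.4 kcal/mol in a conductor-like polarizable continuum model of acetonitrile: a change of +2.0 kcal/mol. Across the 285 steps counted in this class, the shift of the barrier has +2.0 kcal/mol as its median and +1.1 kcal/mol to +2.9 kcal/mol as the span of eight in ten; this step belongs to those counted and lies within that span. Turning to a further step of this class, the barrier in the conductor-like model of acetonitrile is estimated as the one in the gas phase plus 2.0 kcal/mol; the margin that goes with the estimate is 0.9 kcal/mol (so far does the span reach from its median); the margin tells how well the one medium's barrier can stand in for the other's, nothing on the continuum model's accuracy. For the step at hand, 4.4 kcal/mol plus 2.0 kcal/mol gives 6.4 kcal/mol, the very value computed in the conductor-like model of acetonitrile, to the tenth; with nothing added the gap would be 2.0 kcal/mol.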